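Which bonds change in the step `C[C:3](/[N:6]=[CH:8]/N)=[CH2:2]>>C[C:3]1=[N:6][CH:8](N)[CH2:2]1`, and how high is its barrier? The ring of atoms in which the bonds change holds C2, C3, N6 and C8, the four reacting atoms at the saddle point. The steps of one class all share one pattern of changing bonds between the same elements; in this step a carbon-carbon bond forms, a carbon-nitrogen single bond becomes a double bond, a carbon-carbon double bond becomes a single bond and a carbon-nitrogen double bond becomes a single bond; the members are steps that start from one molecule, taken from a public data set and computed anew. Membership goes by the changing bonds and by which of them share an atom, not by what else the molecule bears; the largest member has 10 non-hydrogen atoms.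

The reactant is an open chain of these four atoms with a double bond at each side. C2 is a methylene end, double-bonded to C3. C3 bears a methyl group and is singly bonded to N6. N6 carries no group beyond the two carbons of the chain, and it is double-bonded to C8. C8 bears one hydrogen and an amino group. C2 and C8 are the two ends of the chain, and a bond between them closes a ring. C8-C2 forms as the new bond. C3-C2 drops to a single bond. C3-N6 rises to a double bond. C8-N6 drops to a single bond. The product is a four-membered ring with its one double bond between C3 and N6. In it C8 is a saturated carbon bearing the amino group and a hydrogen, and C2 is a ring methylene.

In this class one molecule passes through the saddle point; its barriers here are measured from the minimum at the reactant end of the path, at B3LYP-D3(BJ)/def2-SVP, gas phase, on that level's own geometries and harmonic frequencies. To the electronic barrier is added the change in zero-point energy, the energy that a molecule's vibrations keep even at absolute zero. This step has an electronic barrier of 38.0 kcal/mol; with zero-point energy it stands at 37.0 kcal/mol: a correction of -1.0 kcal/mol. The class is counted over 190 steps: their median correction is -0.9 kcal/mol, and four in five of them fall between -1.7 kcal/mol and -0.4 kcal/mol; the step told here lies inside that range. Taking 0.9 kcal/mol off the electronic barrier of each of these steps gave the one with zero-point energy to within 0.8 kcal/mol in at least four cases in five: the margin to keep. For this step the median correction gives 37.1 kcal/mol, the computed barrier 37.0 kcal/mol: a gap of 0.1 kcal/mol, inside the margin.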